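The reactant `[H]/N=[C:9]1\[O:4][CH2:1][C@@:3]12CN2` holds a four-membered ring made of C1, O4, C9 and C3. C1 is a methylene group bonded to O4 and C3. C9 carries an exocyclic imine nitrogen with one hydrogen and stands between O4 and C3. C3 is a spiro carbon: it belongs to the four-membered ring and also to a three-membered aziridine ring, whose other members are a methylene carbon and a nitrogen. With labels the step reads `[H]/N=[C:9]1\[O:4][CH2:1][C@@:3]12CN2>>N=[C:9]=[C:3]1CN1.[O:4]=[CH2:1]`. Two ring bonds go: C1-C3 breaks and C9-O4 breaks. The remaining two ring bonds stay and change character: C9-C3 rises to a double bond, and O4-C1 rises to a double bond. The products are formaldehyde, `C=O`, and the cumulated fragment `N=[C:9]=[C:3]1CN1`, in which the aziridine ring is kept and C3 is doubly bonded to C9. The reacting atoms form a ring of four atoms at the transition state.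

From the structures alone, the forecaster reasoned that a ring of this kind would split through a single transition state with no intermediate. The forecaster argued that the two breaking bonds would not stretch in step. It reasoned that a stretching C9-O4 would leave the bond pair on O4 and a positive charge on C9, and that the lone pair of the imine nitrogen should support this charge. The forecaster thought that a stretching C1-C3 would instead put negative charge on C3 within the small aziridine ring, which it judged to be a poor place for it. C9-O4 was therefore expected to go before C1-C3. The forecaster judged the product side unfavourable because the cumulated fragment would carry an exocyclic double bond on the three-membered ring. The transition state should then sit late, and the barrier was expected to be pushed up accordingly.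

Two conventions are needed for the walk along the path: unless something else is named, an energy here is an electronic energy at B3LYP-D3(BJ)/def2-SVP in the gas phase, and a barrier is counted from the minimum at the reactant end of the path, and the bond orders are of Wiberg's kind, in the IAO basis. The place to look at the reactant end is the pair of breaking ring bonds: 1% into the stretch of the path in which the bonds change, the electronic energy at B3LYP-D3(BJ)/def2-SVP in the gas phase stands at 15.6 kcal/mol above the minimum at the reactant end of the path; C1-C3 is 1.53 Å long (bond order 0.95), C9-O4 is 1.46 Å long (0.93). The next place to inspect is the top of the profile, again with an eye on the same two bonds: 60% into that stretch the energy stands at 69.3 kcal/mol; C1-C3 is 1.84 Å long (bond order 0.53), C9-O4 is 2.38 Å long (0.18). There, at the transition state, C1-C3 is less advanced than C9-O4. For each bond the path also has a midpoint of its change: C9-O4 is half changed at 35% of the stretch of the path in which the bonds change, and C1-C3 is half changed at 62% of that stretch. Concerning the sequence, the blind forecast that C9-O4 would change before C1-C3 along the path holds: along the path C9-O4 changes before C1-C3. The forecast that the path would run in one stage holds: the path has a single stage. As for the location of the saddle point, the forecast that the transition state would be late holds: judged by how far the bond changes have come, the transition state is late. How high is the climb? The path's own geometry level yields a barrier in electronic energy above the minimum at the reactant end of the path at B3LYP-D3(BJ)/def2-SVP in the gas phase that comes to 69.3 kcal/mol. A single-point refinement on the same geometries returns a barrier in electronic energy above the minimum at the reactant end of the path at ωB97M-V/def2-TZVP//B3LYP-D3(BJ)/def2-SVP in the gas phase that comes to 74.0 kcal/mol. On the height itself, the blind forecast of 49.0 kcal/mol for the barrier in electronic energy above the minimum at the reactant end of the path at B3LYP-D3(BJ)/def2-SVP in the gas phase lies 20.3 kcal/mol under the calculated value.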